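The bonds to be made and broken are named by the labels in `O=[C:6]([CH:7]=[N+:1]=[N-:4])[CH2:8]CC1CCCC1>>[N:4]#[N:1].O=[C:6]=[CH:7][CH2:8]CC1CCCC1`: C8-C7 has to form, while C8-C6 and C7-N1 have to break. The step drawn here, read from left to right, is a Wolff rearrangement.

The reactant `[N-:4]=[N+:1]=[CH:7][C:6](=O)[CH2:8]CC1CCCC1` is an alpha-diazo ketone. Its carbonyl carbon C6 carries the unlabelled oxygen by a double bond and has two carbon neighbours, C7 and C8. C7 is the diazo carbon: it bears one hydrogen, is joined to C6 by a single bond and is joined to N1 by a double bond. N1 carries the formal positive charge and is doubly bonded to the terminal N4, which carries the formal negative charge. C8 is a methylene carbon, and the chain runs from it through a second, unlabelled methylene to a cyclopentane ring of five carbons. That ring and the second methylene lie outside the bonds that change. Each of the two carbons that exchange partners has a plain substitution pattern: C7 bears only its hydrogen beyond its bonds to C6 and N1, and C8 bears two hydrogens and the chain.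

One molecule gives two. C7-N1 breaks, and N1 and N4 depart as dinitrogen `[N:4]#[N:1]`, in which N1-N4 rises to a triple bond and the two formal charges are gone. The other product is the ketene `O=[C:6]=[CH:7][CH2:8]CC1CCCC1`: C6-C7 rises to a double bond, C6 now bears only its oxygen and C7, and C7 bears its hydrogen, C6 and the chain through the new bond to C8.

Electronic energies in the gas phase, barriers from the reactant at its lowest located minimum; both levels on geometries from B3LYP-D3(BJ)/def2-SVP. Between B3LYP-D3(BJ)/def2-SVP and ωB97M-V/def2-TZVP this step's barrier moves by -8.9 kcal/mol: from 43.0 kcal/mol to 34.1 kcal/mol. In its class, 97 steps computed alike, the same change comes to -10.2 kcal/mol in the median and to between -11.1 kcal/mol and -8.2 kcal/mol in eight of ten: this step lies inside that span. Add the class's median to a barrier at B3LYP-D3(BJ)/def2-SVP: in eight of ten or more of these steps the sum lay within 2.0 kcal/mol of the barrier at ωB97M-V/def2-TZVP; on a next step of the class allow for as much. For this step too the sum came within the allowance: 32.8 kcal/mol, 1.3 kcal/mol from its barrier at ωB97M-V/def2-TZVP.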